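Read the groups off the drawing: `C1C(=O)N(C(=O)N(c2[c:8]c(c(cc2)OC)OC[CH:6]=[CH2:2])[C@@H]1[C@@H]1[C@@H]([C@H]2OC(O[C@H]2O1)(C)C)OC)c1cc(cc(Cl)c1)Cl>>c1(ccc(c2[c:8]1[C@@H:6]([CH2:2])CO2)OC)N1C(N(c2cc(cc(Cl)c2)Cl)C(C[C@H]1[C@@H]1[C@H](OC)[C@@H]2[C@H](O1)OC(O2)(C)C)=O)=O`. C8 is the ring carbon that carries the unpaired electron, and both of its neighbours on the benzene ring bear a substituent. On one side stands a nitrogen of a ring with two carbonyl groups, and the other nitrogen of that ring bears a dichlorophenyl group. On the other side stands the oxygen of the allyl ether, and the next ring carbon beyond it bears a methoxy group. The allyl chain runs from that oxygen through a methylene group to C6, the inner alkene carbon, and on to C2, the terminal methylene. Besides the chain, C6 and C2 carry only hydrogens.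

What happens here is an attack of an aryl radical on an allyl group that makes a five-membered ring.

One bond forms, C6-C8. C2-C6 turns into a single bond, and in the product the unpaired electron sits on C2.

What does the allyl double bond look like in the reactant? The computation finds a C2-C6 distance of 1.32 Å at the path's start. How close do C8 and C6 stand at the saddle point, and what has become of the double bond there? The computed structure has C6-C8 measuring 2.32 Å in the transition structure and a C2-C6 distance of 1.35 Å at the saddle point. The new ring shows a C6-C8 separation of 1.52 Å at the path's end, with a C2-C6 distance of 1.49 Å at the product end.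

Now the energy: how high is the barrier to this closure, and where does the step finish? For these numbers, gas-phase electronic energy is meant, counted from the minimum on the reactant side. OrbMol v2 (a neural network potential) produced both energies and geometries. The ring closure faces a 3.7 kcal/mol barrier. The step comes out with a reaction energy of -33.0 kcal/mol, between the minima at either end. The path started from a single starting conformer. The potential was fitted to ωB97M-V with def2-TZVPD.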